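Exam question: in the step `C(=C/[C@@H]1CCC[N:2](CCC2CCCCC2)C1)/c1ccccc1.C[CH2:5][Br:7]>>C[CH2:5][N@+:2]1(CCC2CCCCC2)CCC[C@@H](/C=C\c2ccccc2)C1.[Br-:7]`, which bonds change, what does the transition state look like, and how large is the barrier?

N2-C5 forms and C5-Br7 breaks, and these are the two bonds that change. As drawn, the step is a halide displacement at carbon by a tertiary amine. The substrate carries a saturated six-membered ring, a cyclohexyl ring and a phenyl ring. N2 belongs to the saturated ring, and its third carbon group is a two-carbon chain that carries the cyclohexyl ring. The alkene with its phenyl group stands on a ring carbon one methylene away from N2. C5 is a methylene carbon with a methyl group and Br7 on it. In the product N2 bears four carbon groups and a formal positive charge, and Br7 is bromide.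

What, then, are the lengths of the two bonds at the saddle point, and what is the angle at C5? The bromoethane has a C5-Br7 separation of 1.96 Å at the reactant end of the path. The saddle point has an N2-C5 distance of 2.05 Å and C5-Br7 at 2.50 Å in the transition structure, with N2-C5-Br7 at 160° at the saddle point. The calculation also has N2-C5 at 1.51 Å in the path's last minimum.

Bond orders come next, and charges and Wiberg bond orders are from GFN2-xTB. How far has each bond changed at the saddle point? The optimised structure shows a bond order of 0.32 for N2-C5 in the transition state and a bond order of 0.56 for C5-Br7. Which partner supplies the electrons? The substrate has given up charge at the saddle point, and the bromoethane has taken up charge at the transition state.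

How high does the barrier lie? Behind the energies and coordinates stands OrbMol v2, a neural network potential. For the energy, the measure is gas-phase electronic energy, from the complex of both partners, unless noted. The step comes out with a barrier that comes to 27.0 kcal/mol. One initial conformer lies behind the barrier. The potential approximates ωB97M-V with def2-TZVPD.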